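`CCC[C:8]1([N+:5](C)(C)[O-:9])CC[CH2:1]1`

On C8 of a four-membered carbon ring stand a propyl chain and a positively charged nitrogen, N5, which carries two methyl groups and the negatively charged oxygen O9; C1, the ring neighbour of C8, bears two hydrogens, one of them H1. The reaction as drawn is `CCC[C:8]1([N+:5](C)(C)[O-:9])CC[CH2:1]1>>CCC[C:8]1=[CH:1]CC1.C[N:5](C)[OH:9]`. The step drawn here, read from left to right, is a Cope elimination. The atoms whose bonds change form one chain: H1 on C1, C1 on C8, C8 on N5 and N5 on O9. H1 passes from C1 to O9, so the H1-C1 bond breaks and the new H1-O9 bond forms. In the same step the C8-N5 bond breaks, and C1-C8 rises to a double bond. One product is the hydrocarbon `CCC[C:8]1=[CH:1]CC1`, a cyclobutene with the propyl chain on the alkene carbon C8 and a single hydrogen on C1. The other is the dimethylhydroxylamine `C[N:5](C)[OH:9]`, in which O9 bears the former H1. Neither product carries a formal charge. Every barrier here is an electronic energy at B3LYP-D3(BJ)/def2-SVP; every structure stays as optimised in the gas phase; a solvent model changes the energy alone; barriers are heights above the reactant at its lowest located minimum. From the gas phase to a conductor-like polarizable continuum model of toluene this step's barrier goes from 22.4 kcal/mol to 24.8 kcal/mol, a shift of +2.4 kcal/mol with the change of medium. Across the 86 steps counted in this class, the shifts centre on a median of +2.4 kcal/mol, with eight of ten inside +1.5 kcal/mol to +3.0 kcal/mol; this step, itself not counted, lies within that span. If a further step of this class is in question, the class's rule gives that step's barrier in the conductor-like model of toluene as the one in the gas phase plus 2.4 kcal/mol, in most cases within 0.9 kcal/mol, the farthest that the span runs from its median; such a margin leaves the continuum model's own error aside. Put to this step, the rule gives 22.4 kcal/mol plus 2.4 kcal/mol, or 24.8 kcal/mol: to the tenth the barrier computed in the conductor-like model of toluene; with nothing added the gap would be 2.4 kcal/mol.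

How often such an estimate holds was counted on some computed cases of the class; for further cases it may hold less often.

This step's gas-phase barrier is better taken from ωB97M-V/def2-TZVP, which on the same geometries gives 32.4 kcal/mol.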